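The forecaster saw the two drawn structures, the list of bonds that change, and the method to be used; it saw no computed energy, distance or charge. The reactant `C[C@H]1[C@@H:1]([C:4]#N)[N:2]1C` is a three-membered ring of two carbons and one nitrogen. The ring nitrogen N2 bears a methyl group, the ring carbon C1 bears the cyano group through C4, and the other ring carbon bears a methyl group. In the product `C[C@H]1[CH-:1][N+:2]1(C)[C:4]#N` the cyano group stands on N2, which is drawn with a positive formal charge, and C1 is drawn with a negative formal charge. Two bonds change: C4-N2 forms and C1-C4 breaks. N2 and C1 are already joined in the ring, so the reacting atoms C1, N2 and C4 make up a ring of three atoms at the transition state.

The forecaster reasoned that the lone pair on nitrogen would attack the cyano carbon while the electron pair of the old bond would stay behind on the ring carbon. It reasoned that the charge-separated product should have only the neighbouring positive nitrogen to support its carbanion, so the product should lie high above the neutral reactant. From this the forecaster concluded that the transition state should look like the product. The new bond to nitrogen was expected to be almost complete there, with a length somewhat above that of an ordinary single bond. The old carbon-carbon bond was expected to be stretched and largely broken. For the barrier, the forecaster argued that the reverse migration should carry an intrinsic cost of its own, since the migrating group would have to bridge two centres while the electron pair moves. The forecaster held that a linear cyano group could bridge through its carbon and should reduce that cost somewhat. The forward barrier was therefore expected to be this cost placed on top of the energy of reaction.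

The geometry comes next. The calculation gives a C1-C4 distance of 1.45 Å at the reactant end of the path, and the saddle point has C4-N2 at 1.41 Å and C1-C4 at 1.88 Å at the transition state. The new bond then settles to a C4-N2 distance of 1.36 Å at the product end of the path. For the electronic description, charges are IAO charges and bond orders are Wiberg bond orders in the IAO basis, at B3LYP-D3(BJ)/def2-SVP. The calculation gives a C4-N2 bond order of 0.93 at the transition state and a C1-C4 bond order of 0.40. As for the sequence, along the path C1-C4 lags behind C4-N2, and the path runs in one stage. The charges at the start are C1 with a charge of -0.08 e at the reactant end of the path and N2 with a charge of -0.25 e. At the saddle point the calculation finds C1 with a charge of -0.26 e at the transition state and N2 with a charge of -0.04 e.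

Now the energies: energies are given in electronic energy at ωB97M-V/def2-TZVP//B3LYP-D3(BJ)/def2-SVP in the gas phase, unless something else is named, and a barrier is counted from the minimum at the reactant end of the path. The calculation gives a reaction energy of 67.7 kcal/mol in electronic energy between the minima at the two ends of the path at ωB97M-V/def2-TZVP//B3LYP-D3(BJ)/def2-SVP in the gas phase. For the height of the saddle point, on this one geometry the barrier in electronic energy above the minimum at the reactant end of the path in the gas phase comes to 80.1 kcal/mol at B3LYP-D3(BJ)/def2-SVP, 80.8 kcal/mol at M06-2X/def2-TZVP and 80.8 kcal/mol at ωB97M-V/def2-TZVP.

The verdicts can be taken item by item. On the position along the path, the blind forecast that the transition state would be late holds: this is a late transition state. On the new bond, the blind forecast of 1.62 Å for C4-N2 at the transition state came out 0.21 Å too long. On the old bond, the forecast of 2.05 Å for C1-C4 came out 0.17 Å too long. On the energy, the blind forecast of 72.0 kcal/mol for the barrier in electronic energy above the minimum at the reactant end of the path at ωB97M-V/def2-TZVP//B3LYP-D3(BJ)/def2-SVP in the gas phase came out 8.8 kcal/mol too low.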